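The bonds to be made and broken are read from the labelled reaction `CS[C@H]1C[C@@H:3]2[CH:1]=[N:6][C@@:7]1(c1ccccc1)[N:4]=[N:9]2>>CS[C@H]1C[CH:3]=[CH:1][N:6]=[C:7]1c1ccccc1.[N:9]#[N:4]`: C7-N4 and N9-C3 break, and no pair of atoms unbonded on the left is bonded on the right. The step drawn here, read from left to right, is a retro-Diels-Alder loss of dinitrogen from the bicyclic adduct of an azine and an alkene. On the left stands one bicyclic molecule whose two bridgehead atoms are C3 and C7. Three bridges of two atoms each link these bridgeheads. One bridge is the pair N4 and N9, joined by a double bond, with N4 attached to C7 and N9 attached to C3. A second bridge is the pair C1 and N6, also joined by a double bond, with C1 attached to C3 and N6 attached to C7. The third bridge is a pair of saturated carbons: a methylene group on C3, and on C7 a carbon bearing a methylthio group and one hydrogen. C7 carries a phenyl group as its fourth substituent, while C3 and C1 each carry one hydrogen. Every ring made up of two bridges and the two bridgeheads has six members. On the right stand two molecules. One is dinitrogen, made of N4 and N9 alone, and N4-N9 rises to a triple bond. The other is a monocyclic molecule. Its ring has six members, five carbons and one nitrogen. In that ring C7-N6 rises to a double bond, C1-N6 drops to a single bond, and C3-C1 rises to a double bond. Three stereocentres are drawn on the left: C3, C7 and the carbon bearing the methylthio group. That carbon is the one stereocentre drawn on the right. The two levels differ in how the energy is computed, not in the structures: the geometries are those of B3LYP-D3(BJ)/def2-SVP; each reaction energy is taken between the separate, relaxed molecules of the two sides; the comparison is of electronic energies in the gas phase. This step's reaction energy reads -41.8 kcal/mol at M06-2X/def2-TZVP and -38.7 kcal/mol at ωB97M-V/def2-TZVP; that is a shift of +3.1 kcal/mol. Over 538 counted steps of this class, shifts run from +1.8 kcal/mol to +2.5 kcal/mol in eight cases of ten, with a median of +2.1 kcal/mol; this step, one of those counted, lies over that span. For a further step in this class, add 2.1 kcal/mol to its reaction energy at M06-2X/def2-TZVP to estimate the one at ωB97M-V/def2-TZVP, give or take 0.4 kcal/mol (how far that span reaches from its median); it is the shift's spread that the margin measures: how near either level comes to the true value is another matter. Applied to this step, the rule turns -41.8 kcal/mol into -39.7 kcal/mol (plus 2.1 kcal/mol); the calculation at ωB97M-V/def2-TZVP has -38.7 kcal/mol, 1.0 kcal/mol away, outside the margin.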